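A: Here is the problem as set. Take the rearrangement `C[O:2][CH:7]1C[O:6][CH2:3]1>>C[O:2][CH2:3][C@H:7]1C[O:6]1`, in which a four-membered cyclic ether bearing a methoxy group gives a three-membered cyclic ether bearing a methoxymethyl group. How high is the barrier, and where does the transition state stand between the two sides? On the convention: energies are given in electronic energy at B97-D3/def2-mSVP in the gas phase, unless something else is named, and a barrier is counted from the reactant as the data set optimised it. The energies at B97-D3/def2-mSVP are those of the data set of Grambow, Pattanaik and Green; the set checked that the motion of the imaginary mode fits the bonds that change and reports no path followed down from the saddle point; bond orders, charges and any energy named at B3LYP-D3(BJ)/def2-SVP are ours, on the data set's geometries.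

B: Read the structures for me. Which bonds change?

A: In the reactant the methoxy oxygen O2 sits on the ring carbon C7, and the ring oxygen O6 sits on the methylene carbon C3. In the product the two oxygens have swapped carbons. O2-C3 forms and C7-O6 forms. O6-C3 breaks and O2-C7 breaks. The four reacting atoms make a ring of four at the saddle point.

B: What would one say about the height from the drawings alone?

A: The forecaster reasoned that the exchange has no leaving group and no outside help. It reasoned that two carbon-oxygen bonds would have to be weakened at once, and that this cost should dominate. The forecaster thought that both rings are small, so the product should offer no real push. Lone-pair donation from the methoxy oxygen was expected to help only slightly.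

B: And the number?

A: The calculation gives a barrier of 65.9 kcal/mol in electronic energy at B97-D3/def2-mSVP in the gas phase (above the reactant as the data set optimised it). On the height, the blind forecast of 62.0 kcal/mol for the barrier in electronic energy at B97-D3/def2-mSVP in the gas phase (above the reactant as the data set optimised it) came out 3.9 kcal/mol too low.

B: What separates the two sides in energy?

A: The calculation gives a reaction energy of 1.4 kcal/mol in electronic energy at B97-D3/def2-mSVP in the gas phase (between the two sides as the data set optimised them). For the back reaction it gives a 64.5 kcal/mol reverse barrier in electronic energy at B97-D3/def2-mSVP in the gas phase (above the product as the data set optimised it).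

B: Now the geometry around C3. What did the forecaster picture?

A: The forecaster pictured C3 held almost evenly between the two oxygens, with both contacts expected to be stretched beyond an ordinary single bond. It reasoned that the ring framework would keep O6 close, so the contact to O2 should be the slightly longer one.

B: What does the saddle point show?

A: The calculation gives 1.95 Å for O2-C3 and 1.99 Å for C7-O6 and 2.24 Å for O6-C3 and 1.76 Å for O2-C7 at the transition state. For the bond to the methoxy oxygen, the forecast of 2.05 Å for O2-C3 came out 0.10 Å too long, which counts as a hit. For the bond to the ring oxygen, the forecast of 1.98 Å for O6-C3 came out 0.26 Å too short.

B: Lengths are one gauge. How far has each bond come in bond order?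

A: A word on the scheme: charges are IAO charges and bond orders are Wiberg bond orders in the IAO basis, at B3LYP-D3(BJ)/def2-SVP on the data set's geometries. For the two forming bonds, O2-C3 has made 43% of its change in bond order at the transition state, and C7-O6 has made 26% of its change in bond order. For the two breaking bonds, O6-C3 has made 68% of its change in bond order, and O2-C7 has made 47% of its change in bond order.

B: Does O6 carry charge at that point?

A: The calculation gives a charge of -0.42 e on O6 in the reactant as the data set optimised it and then a charge of -0.56 e on O6 at the transition state.

B: Where does that place the saddle point overall?

A: Over the four bonds, on average the four forming and breaking bonds stand at 46% of their change in bond order.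

The answer: a barrier of 65.9 kcal/mol in electronic energy at B97-D3/def2-mSVP in the gas phase (above the reactant as the data set optimised it); a central transition state. A second calculation, at the more reliable ωB97M-V/def2-TZVP//B3LYP-D3(BJ)/def2-SVP, gives this step a forward barrier of 81.6 kcal/mol.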